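I start with what is drawn. The reactant is `[H]/[N:2]=[CH:3]\CC[C:6](=[CH2:9])[CH3:5]`. At one end sits an imine: N2 carries one hydrogen and is doubly bonded to C3, which carries a hydrogen of its own. Two methylene groups link C3 to C6. C6 is an alkene carbon with two things on it: the terminal methylene C9, doubly bonded, and the methyl carbon C5, which holds H5.

Now the product, `C1C[CH:3]([NH2:2])[CH2:9][C:6]1=[CH2:5]`. It is a ring of five carbons. C3 sits in that ring and bears an amino group. C9 is a ring methylene between C3 and C6. C5 has become a methylene outside the ring, doubly bonded to C6.

I list what must happen. C3-C9 forms, and that closes the carbocycle. N2-H5 forms. C5-H5 breaks. C6-C9 drops to a single bond. C5-C6 rises to a double bond. C3-N2 drops to a single bond. I trace the reacting atoms round: N2, C3, C9, C6, C5, H5, and back to N2. That is a ring of six atoms at the transition state.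

My questions. Does all of this happen in a single pass, or is there a stop on the way? Where on the path does the transition state lie? Which of the two new bonds has come further there? How high is the barrier?

I need conventions before any number. For the bonds, by bond order is meant the Wiberg bond order in the IAO basis. For the energies, unless something else is named, an energy here is an electronic energy at B3LYP-D3(BJ)/def2-SVP in the gas phase, and a barrier is counted from the minimum at the reactant end of the path.

I take the question of the pass as my opener. The path runs in one stage.

I go to the reactant end of the stretch and look at three things: the gap between C3 and C9, the gap between N2 and H5, and the methyl bond that still holds H5. 1% into the stretch of the path in which the bonds change, the electronic energy at B3LYP-D3(BJ)/def2-SVP in the gas phase stands at 20.7 kcal/mol above the minimum at the reactant end of the path; C3-C9 is 2.53 Å long (bond order 0.05), N2-H5 is 1.97 Å long (0.04), C5-H5 is 1.11 Å long (0.89).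

Next I look for the top. In the calculation, the transition state lies at 43% of the stretch of the path in which the bonds change. The same three distances are what I want to see at that place. 43% into the stretch of the path in which the bonds change, the electronic energy at B3LYP-D3(BJ)/def2-SVP in the gas phase stands at 46.2 kcal/mol above the minimum at the reactant end of the path; C3-C9 is 2.25 Å long (bond order 0.37), N2-H5 is 1.28 Å long (0.50), C5-H5 is 1.46 Å long (0.40).

Which new bond has come further at this point, the one to hydrogen or the one between carbons? The computed bond orders say that at the transition state, N2-H5 is further along than C3-C9. And as a placement of the saddle point, judged by how far the bond changes have come, the transition state is central.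

Now the height. The path's own top amounts to a 46.2 kcal/mol barrier in electronic energy above the minimum at the reactant end of the path at B3LYP-D3(BJ)/def2-SVP in the gas phase. A second level on the same geometries yields a 50.2 kcal/mol barrier in electronic energy above the minimum at the reactant end of the path at ωB97M-V/def2-TZVP//B3LYP-D3(BJ)/def2-SVP in the gas phase.

I move on, past the top, toward the product end. What I want to see there is where H5 now stands between its two partners, and what is still open between C3 and C9. 75% into the stretch of the path in which the bonds change, the electronic energy at B3LYP-D3(BJ)/def2-SVP in the gas phase stands at 29.4 kcal/mol above the minimum at the reactant end of the path; C3-C9 is 2.00 Å long (bond order 0.75), N2-H5 is 1.04 Å long (0.86), C5-H5 is 1.99 Å long (0.05).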